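Can you take me through the step `O=[C:3]=[CH:6]Cl.CC[C:9](C)=[C:2]=O>>CC[C@@:9]1(C)[C:3](=O)[C@H:6](Cl)[C:2]1=O`: which atoms react, and how high is its barrier?

Two bonds have to be made, C6-C2 and C3-C9, and no bond has to break outright: C6-C3 drops to a single bond, and C9-C2 drops to a single bond. The step drawn here, read from left to right, is a [2+2] cycloaddition of two ketenes to a cyclobutane-1,3-dione.

Take the two molecules in turn. In `O=[C:3]=[CH:6]Cl`, C3 is the central carbon of the ketene, double-bonded to its oxygen on one side and to C6 on the other. C6 is the terminal carbon, and it bears one chlorine and one hydrogen. The other molecule, `CC[C:9](C)=[C:2]=O`, is a ketene too. Its central carbon is C2, double-bonded to its oxygen and to C9, and its terminal carbon is C9, which bears one methyl group and one ethyl group.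

Each molecule brings one central carbon and one terminal carbon, and the pairing runs crosswise: C6, the terminal carbon of the chlorine-bearing ketene, meets C2, the central carbon of the other ketene, while C9, the terminal carbon of that ketene, meets C3. The carbon-oxygen double bonds at C3 and C2 stand on each side of the arrow, and the chlorine stays on C6.

What is new in `CC[C@@:9]1(C)[C:3](=O)[C@H:6](Cl)[C:2]1=O` is a four-membered carbon ring, in which C3 and C2 are ketone carbons, each joined to both C6 and C9, and the drawn structure fixes the configuration at C6 and at C9.

The geometries come from B3LYP-D3(BJ)/def2-SVP; the barriers, electronic energies in the gas phase, count from the separated molecules. This step's barrier is 17.9 kcal/mol at B3LYP-D3(BJ)/def2-SVP and 23.8 kcal/mol at ωB97M-V/def2-TZVP: it moves by +5.9 kcal/mol. Its class, 99 steps computed alike, has a median of +4.6 kcal/mol for that change, with eight of ten from +3.6 kcal/mol to +5.9 kcal/mol: this step lies at the upper edge of that span. For a next step of this class computed alike: add the class's median to the barrier at B3LYP-D3(BJ)/def2-SVP and allow for 1.3 kcal/mol: so near the sum came to the barrier at ωB97M-V/def2-TZVP in eight of ten or more of these steps. Tried on this step: 22.5 kcal/mol expected, 23.8 kcal/mol found at ωB97M-V/def2-TZVP: off by 1.3 kcal/mol, inside the allowance.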